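The step as drawn is `s1ccc(-n2cccc2)c1[CH:10]=[O:2].C1C[C@H]([N:11]([C:1]2CCCC[CH:3]=2)C1)[C:5]([OH:9])=O>>c1cccn1-c1c(scc1)[C@H:10]([C@@H:3]1/[C:1](CCCC1)=[N+:11]1/CCC[C@H]1[C:5]([O-:9])=O)[OH:2]`.

Which groups sit at the reacting atoms? C10 is an aldehyde carbon: it carries O2 and is bonded to a thiophene ring at the carbon next to the sulfur. The neighbouring ring carbon bears a pyrrole ring through its nitrogen. In the other molecule, N11 belongs to a proline ring and is bonded to C1, and C1 and C3 share the double bond of a cyclohexene ring. The carbon next to N11 in the proline ring carries the carboxylic acid group, where O9 holds H9.

The drawing shows an addition of a proline enamine to an aldehyde.

Which bonds change? C10-C3 forms, O2-H9 forms, and H9-O9 breaks. C1-C3 becomes a single bond, N11-C1 turns into a double bond, and O2-C10 becomes single. The product bears a positive charge on N11 and a negative one on O9.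

How high is the saddle point of this step, and how far does its number move with the kind of energy and with the zero of the count?

As to the conventions, numbers mean gas-phase electronic energy, counted from the isolated molecules, save where noted. The neural network potential OrbMol v2 yielded both energies and geometries. The calculation gives a 3.0 kcal/mol barrier in electronic energy above the separated molecules. The path began from a single initial conformer.

What becomes of this barrier once the vibrations are counted? The treatment of low modes after Grimme gives each vibration an entropy between that of a harmonic oscillator and that of a free rotor, closer to the rotor the softer the vibration, while zero-point energy and enthalpy stay harmonic. With that treatment this step has a 19.0 kcal/mol barrier in free energy (Grimme's treatment of low modes, 1 atm and 298 K) above the isolated molecules. On the scale of free energy, the barrier from the isolated molecules lies 16.0 kcal/mol higher than in electronic energy.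

From where is the barrier counted: from the two molecules apart, or from the pair that they form? Counting from the partners' complex instead of the separated molecules adds 9.9 kcal/mol to the electronic barrier. That second count gives the step a 12.9 kcal/mol barrier in electronic energy above the partners' complex. Beside it stands a 14.4 kcal/mol barrier in free energy above the partners' complex.

Where does the step lead? The step has a reaction energy of -2.6 kcal/mol in electronic energy between the two end minima (from the complex, not from the separate molecules). The potential imitates ωB97M-V/def2-TZVPD. To agree with DFT on steps of this kind, the energy of the saddle point was lowered by three tenths of a kcal/mol. Electronic energies hold no zero-point energy, while a hydrogen moves in this step.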